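Let us put on the board what the forecaster could see and what not. It had the two drawn molecules, the list of bonds that change, the level and the medium. It had no energy, no length and no bond order from the calculation. The whole step is `o1[cH:6][cH:1][cH:3][cH:9]1.C/[CH:7]=[CH:2]/C=O>>C[C@H:7]1[C@H:6]2O[C@H:9]([CH:3]=[CH:1]2)[C@@H:2]1C=O`. To fix the names, partner A is `[cH:3]1[cH:1][cH:6]o[cH:9]1`, which bears C1, C3, C6 and C9, and partner B is `C/[CH:7]=[CH:2]/C=O`, which bears C2 and C7. As drawn, partner A is a five-membered ring with one oxygen atom, and C6 and C9 are the two carbons next to that oxygen. Partner B is an open chain in which C7 bears a methyl group and C2 bears the aldehyde group. C6-C7 forms and C9-C2 forms, and both of these new bonds join one partner to the other, so a new ring closes in the product.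

Now the reasoning from the structures alone. The forecaster reasoned that the cyclic partner would give up stabilization on the way to the saddle point and would therefore react reluctantly. It thought that the aldehyde group should help the open-chain partner only moderately, and that the methyl group on C7 should blunt that help. The forecaster concluded that the barrier should lie above that of a strongly activated pair. On the geometry, the forecaster argued that the carbon remote from the aldehyde group should carry the larger share of the accepting orbital, so that C6-C7 should be the more advanced and C9-C2 the longer of the two contacts. It expected the methyl group to stretch C6-C7 somewhat, so that the difference between the two lengths would stay moderate. The forecaster judged that the energy released overall would be limited, so that the transition state should be central.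

We turn to the calculation and begin with geometry. The reacting atoms form a ring of six atoms at the saddle point, which is endo and has the aldehyde group s-cis to the reacting double bond beside it, and the vibrational analysis there has a single imaginary frequency of 367i cm-1. We look at the contact at the methyl-bearing carbon, and the optimised structure has C6-C7 at 1.83 Å at the transition state. The forecast of 2.18 Å for C6-C7 is 0.35 Å longer than the calculated value. The other contact ends at the carbon with the aldehyde group, where we find C9-C2 at 2.54 Å. On that second distance, the forecast of 2.40 Å for C9-C2 is 0.14 Å shorter than the calculated value and counts as a hit.

How far have the bonds come at this point? A word on the bookkeeping: bond orders are Wiberg bond orders in the IAO basis and charges are IAO charges, at B3LYP-D3(BJ)/def2-SVP. In these terms C6-C7 stands at 64% of its change in bond order at the transition state, and C9-C2 stands at 26% of its change in bond order. Within the imaginary mode, C6-C7 makes up 76% of the stretching of the two forming bonds in the imaginary mode. For the pair as a whole, the two forming bonds have made 45% of their change in bond order on average at the transition state. As to where the saddle point lies along the path, the blind forecast that the transition state would be central holds: the transition state is central.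

Which way does charge move between the two molecules? In the computed frontier orbitals, the gap from the HOMO of partner A to the LUMO of partner B at B3LYP-D3(BJ)/def2-SVP, 4.6 eV, is smaller than the gap from the HOMO of partner B to the LUMO of partner A at B3LYP-D3(BJ)/def2-SVP, 7.2 eV. At the saddle point itself, partner A has given up 0.22 e of charge at the transition state.

Only the energies remain on our board, and they need a convention: what follows is electronic energy at ωB97M-V/def2-TZVP on geometries from B3LYP-D3(BJ)/def2-SVP in the gas phase wherever nothing else is named, with each barrier counted from the separated molecules. We split the climb into its parts. For the cost of bending the two molecules, the electronic distortion energy of partner A at B3LYP-D3(BJ)/def2-SVP in the gas phase, 20.5 kcal/mol, and that of partner B, 19.5 kcal/mol, are about the same. Against that cost stands an electronic interaction energy of -23.8 kcal/mol between the two distorted partners at the transition state at B3LYP-D3(BJ)/def2-SVP in the gas phase. The product side comes with a reaction energy of -8.9 kcal/mol in electronic energy between the separate, relaxed molecules of the two sides at ωB97M-V/def2-TZVP//B3LYP-D3(BJ)/def2-SVP in the gas phase. We write the height of the saddle point as our closing entry, and the calculation gives a barrier in electronic energy above the separated molecules at ωB97M-V/def2-TZVP//B3LYP-D3(BJ)/def2-SVP in the gas phase that comes to 20.9 kcal/mol. The blind forecast of 21.0 kcal/mol for the barrier in electronic energy above the separated molecules at ωB97M-V/def2-TZVP//B3LYP-D3(BJ)/def2-SVP in the gas phase lies 0.1 kcal/mol over the calculated value and counts as a hit.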